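`C[SiH2:9][CH2:3]/[CH:8]=[CH:2]/C#N>>C[SiH2:9][C@H:2](C#N)[CH:8]=[CH2:3]`

`C[SiH2:9][CH2:3]/[CH:8]=[CH:2]/c1ccc(F)cc1>>C[SiH2:9][C@H:2](c1ccc(F)cc1)[CH:8]=[CH2:3]`

As drawn, from left to right, either reaction is a 1,3-silyl shift of an allylsilane.

Same in the cyano member and the 4-fluorophenyl member: the silicon end and the three-carbon chain. Si9 carries one methyl group and two hydrogens, and it is bonded to the methylene carbon C3. C3 is singly bonded to C8, and C8 is doubly bonded to C2. C8 and C2 each carry one hydrogen. The bond changes are shared as well. Si9-C2 forms and Si9-C3 breaks in the same step. C3-C8 rises to a double bond, and C8-C2 drops to a single bond.

The one change is the group on C2. In the cyano member it is a cyano group, attached through its carbon. In the 4-fluorophenyl member it is a phenyl ring attached through one ring carbon, with fluorine on the ring carbon opposite that point of attachment. In both, the group sits directly on an atom that gains a bond, and it stays on that atom. In each product, C2 bears Si9, the group, one hydrogen and C8, and C8 is doubly bonded to C3, now a terminal methylene.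

Gaps of 1.0 kcal/mol or less are left uncalled; for either member a barrier is the height above the reactant at its lowest located minimum; the barriers are given in electronic energy, all of them at B3LYP-D3(BJ)/def2-SVP; both media use one set of geometries, optimised in the gas phase.

In the gas phase the calculation gives 46.1 kcal/mol for the cyano member and 47.9 kcal/mol for the 4-fluorophenyl member; the gap is 1.8 kcal/mol, and the lower barrier is the cyano member's.

The cyano member comes to a barrier of 44.7 kcal/mol in a conductor-like polarizable continuum model of acetonitrile, the 4-fluorophenyl member to one of 46.8 kcal/mol, a gap of 2.1 kcal/mol with the cyano member as the lower.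

The cyano member's barrier moves by -1.4 kcal/mol from the gas phase to the conductor-like model of acetonitrile, the 4-fluorophenyl member's by -1.1 kcal/mol; with its sign, as the 4-fluorophenyl member's barrier less the cyano member's, the gap reads +1.8 kcal/mol and then +2.1 kcal/mol: a move of 0.3 kcal/mol.

With 257 pairs of 198 reactions of this class counted, the sizes of the moves have these medians: 1.1 kcal/mol for a barrier, 0.3 kcal/mol for a gap; for eight of ten gaps the move is 0.9 kcal/mol or less; the order that is called in the gas phase, in 166 pairs, stands in the conductor-like model of acetonitrile in 160, is turned round in none and is too close to call in 6; this pair is one of those counted.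

Turning to a further pair of the class, the gap in the conductor-like model of acetonitrile is estimated as the gap in the gas phase, plus or minus 0.9 kcal/mol in eight cases of ten; a barrier by itself moves by 1.1 kcal/mol in the median, at least twice as far as a gap (0.3 kcal/mol); these numbers leave aside how near the continuum model comes to the truth.

With 0.3 kcal/mol, the move of this pair's gap lies within the allowance of 0.9 kcal/mol; the order of the two holds, with the cyano member the lower in the gas phase as in the conductor-like model of acetonitrile.

How often such an estimate holds was counted on some computed cases of the class; for further cases it may hold less often.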